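What the forecaster could see was the structures, the bonds that change, the level and the medium. It could see no number of the calculation.

The step as drawn is `C/[CH:2]=[CH:5]/[CH:9]=[CH:7]/c1ccccc1.FC(F)[CH:1]=[O:8]>>C[C@@H:2]1[CH:5]=[CH:9][C@H:7](c2ccccc2)[C@@H:1](C(F)F)[O:8]1`. The step drawn here, read from left to right, is a hetero-Diels-Alder reaction of a diene with a heterodienophile. Partner A is `C/[CH:2]=[CH:5]/[CH:9]=[CH:7]/c1ccccc1`, which bears C2, C5, C7 and C9, and partner B is `[O:8]=[CH:1]C(F)F`, which bears C1 and O8.

What has to happen to these atoms? Two bonds form: C7-C1 joins the phenyl-bearing end of the diene to the carbonyl carbon, and C2-O8 joins the methyl-bearing end to the carbonyl oxygen. C1 carries the difluoromethyl group. C5-C2 drops to a single bond, C7-C9 drops to a single bond, C9-C5 rises to a double bond and C1-O8 drops to a single bond. The product is a ring of six atoms. The path taken up here is the exo one.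

What would somebody expect of the two new bonds from these structures alone? The forecaster reasoned that the two fluorines would make the carbonyl carbon markedly electrophilic. The phenyl group should extend the conjugation of the diene, and the forecaster took it to make C7 the nucleophilic end that reaches C1 first, though that polarity is probably mistaken, since a terminal phenyl group tends to make the far end, here C2, the more nucleophilic one. On the forecaster's premise, positive charge on the diene should gather on the allylic fragment ending at C2, where the methyl group would help to stabilise it. The forecaster concluded that C2-O8 could therefore trail well behind C7-C1. The forecaster expected C7-C1 to be short and well formed at the transition state, and it expected C2-O8 to be clearly longer.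

How high should the barrier be? The forecaster thought that an aldehyde would add to a diene with more difficulty than an all-carbon partner. It reasoned that the fluorine activation of the carbonyl would lower the cost, and it reasoned that the phenyl and methyl groups would lower it as well. The forecaster inferred a definite barrier height from that balance.

What should the transition state look like overall? The forecaster concluded that one bond advanced and the other lagging would make a central transition state.

Where does the step end, and how high is the pass on the way there? What follows is electronic energy at ωB97M-V/def2-TZVP on geometries from B3LYP-D3(BJ)/def2-SVP in the gas phase, with each barrier counted from the separated molecules, wherever nothing else is named. In the calculation the two sides are separated by a reaction energy of -30.2 kcal/mol between the separate, relaxed molecules of the two sides, in electronic energy at ωB97M-V/def2-TZVP//B3LYP-D3(BJ)/def2-SVP in the gas phase. For the pass, the barrier in electronic energy above the separated molecules in the gas phase, always with the saddle point and the minima on both sides as optimised at B3LYP-D3(BJ)/def2-SVP, comes to 11.8 kcal/mol at B3LYP-D3(BJ)/def2-SVP, 21.3 kcal/mol at B3LYP/6-31G(d), 17.8 kcal/mol at B3LYP-D3(BJ)/def2-TZVP, 15.2 kcal/mol at PBE0-D3(BJ)/def2-TZVP and 18.1 kcal/mol at ωB97M-V/def2-TZVP. The blind forecast of 21.0 kcal/mol for the barrier in electronic energy above the separated molecules at ωB97M-V/def2-TZVP//B3LYP-D3(BJ)/def2-SVP in the gas phase lies 2.9 kcal/mol over the calculated value.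

How long are the two new bonds at the top of the pass? The optimised structure has a C7-C1 distance of 2.12 Å at the transition state, and the product carries a C7-C1 distance of 1.54 Å at the product end of the path. The blind forecast of 2.05 Å for C7-C1 at the transition state is 0.07 Å shorter than the calculated value and counts as a hit.

At the oxygen end of the ring closure, the optimised structure has a C2-O8 distance of 2.00 Å, and the product carries a C2-O8 distance of 1.43 Å at the product end of the path. The blind forecast of 2.50 Å for C2-O8 at the transition state is 0.50 Å longer than the calculated value.

Which way does electron density pass between the partners? Bond orders are Wiberg bond orders in the IAO basis and charges are IAO charges, at B3LYP-D3(BJ)/def2-SVP. In the frontier orbitals, the gap from the HOMO of partner A to the LUMO of partner B at B3LYP-D3(BJ)/def2-SVP, 3.7 eV, is smaller than the gap from the HOMO of partner B to the LUMO of partner A at B3LYP-D3(BJ)/def2-SVP, 6.4 eV. Partner A has given up 0.26 e of charge at the transition state, and partner B has taken up 0.26 e of charge at the transition state.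

What does the pass cost in bending the two partners, and what does their contact pay back? The 25.3 kcal/mol of electronic energy to distort partner A, the 15.5 kcal/mol of electronic energy to distort partner B and the electronic interaction energy of -29.0 kcal/mol between them add up to the barrier of 11.8 kcal/mol in electronic energy above the separated molecules at B3LYP-D3(BJ)/def2-SVP in the gas phase.

How far have the bonds come at the top of the pass? The two new bonds show a C7-C1 bond order of 0.43 at the transition state and a C2-O8 bond order of 0.35. The diene chain has a C9-C5 bond order of 1.47, a C7-C9 bond order of 1.35 and a C5-C2 bond order of 1.39. The carbonyl group has a C1-O8 bond order of 1.44. C7-C1 has covered 43% of the way to its product bond order, and C2-O8 has covered 37% of the way to its product bond order. On average the two forming bonds stand at 40% of their change in bond order. Along the path the bonds change in one stage. The blind forecast that the transition state would be central holds: the transition state is central.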